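Reactant end of the path: two separate molecules, every bond as drawn. One is `C[C:2](C)=[N+:9]=[N-:1]`. C2 carries two methyl groups and is doubly bonded to N9, which is doubly bonded in turn to the terminal N1; N9 bears the formal plus charge and N1 the formal minus. The other is `C1COC([C:6]#[CH:3])O1`. C6 and C3 share a triple bond, C3 carries a hydrogen, and C6 carries a ring that holds two oxygen atoms, joined through the carbon between those oxygens. The whole step as drawn is `C[C:2](C)=[N+:9]=[N-:1].C1COC([C:6]#[CH:3])O1>>C[C:2]1(C)[N:9]=[N:1][CH:3]=[C:6]1C1OCCO1`. The step drawn here, read from left to right, is a 1,3-dipolar cycloaddition of a diazo compound to an alkyne.

Reading the two sides against each other: C2-C6 forms and N1-C3 forms, so the two carbons of the triple bond end up tied to the two ends of the diazo unit: C2 to C6, the carbon with the ring, and N1 to C3, the carbon with the hydrogen. The atoms C2, N9, N1, C3 and C6 then make up one ring of five atoms. C2-N9 drops to a single bond, and C6-C3 ends as a double bond. In the drawn product C2 holds both methyl groups and C6 keeps its ring with two oxygens.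

For the energies and bond orders from here on: unless something else is named, an energy here is an electronic energy at B3LYP-D3(BJ)/def2-SVP in the gas phase and a barrier is counted from the complex of the two partners. Also, by bond order is meant the Wiberg bond order in the IAO basis, by charge the IAO charge.

How far apart do C2 and C6, and N1 and C3, stand near the start of the stretch where the bonds change? 4% of the way along the stretch of the path in which the bonds change, the electronic energy at B3LYP-D3(BJ)/def2-SVP in the gas phase lies 7.9 kcal/mol above the complex of the two partners; C2-C6 measures 2.67 Å (bond order 0.07), N1-C3 measures 2.59 Å (0.07).

Where does the transition state lie? The transition state is reached at 32% of the stretch of the path in which the bonds change. How high does it stand? The calculation gives a barrier of 13.3 kcal/mol in electronic energy above the complex of the two partners at B3LYP-D3(BJ)/def2-SVP in the gas phase, and beside it stands a barrier of 14.8 kcal/mol in electronic energy above the complex of the two partners at ωB97M-V/def2-TZVP//B3LYP-D3(BJ)/def2-SVP in the gas phase. How far have the two forming bonds come at that point, and does that count as early or late? Early or late is judged here by the bond orders: on average the two forming bonds have come 25% of their way at the transition state (early under 40%, late over 60%), which makes it early; the place on the way, in per cent of the stretch, is a second measure. Along the path the bonds change in one stage.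

What do C2-C6 and N1-C3 look like on the other side of the transition state? 50% of the way along the stretch of the path in which the bonds change, the electronic energy at B3LYP-D3(BJ)/def2-SVP in the gas phase lies 8.0 kcal/mol above the complex of the two partners; C2-C6 measures 2.11 Å (bond order 0.52), N1-C3 measures 2.10 Å (0.49).

From the point at 50% of that stretch the energy has 61.7 kcal/mol yet to fall to the minimum at the product end of the path. The step as a whole comes with a -53.7 kcal/mol reaction energy in electronic energy between the minima at the two ends of the path at B3LYP-D3(BJ)/def2-SVP in the gas phase.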